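`[C:2](=[O:9])([N:3]1[CH2:8][C@@H:6]([C:5](=O)OCC)[CH2:4][CH2:1][CH2:7]1)Cc1n2c(ccc(Cl)c2)nc1-c1ccc(cc1)Cl`

Take a look at this molecule: a piperidine ring on one side and an imidazopyridine on the other, the latter being an imidazole and a pyridine fused along a shared bond between a nitrogen and a carbon. The amide carbon C2 sits on ring nitrogen N3, and a methylene bridge runs from C2 to the imidazole part. A chlorophenyl ring hangs from the imidazole part, a chlorine sits on the pyridine part, and an ethyl ester is attached to C6 of the piperidine through C5. `[C:2](=[O:9])([N:3]1[CH2:8][C@@H:6]([C:5](=O)OCC)[CH2:4][CH2:1][CH2:7]1)Cc1n2c(ccc(Cl)c2)nc1-c1ccc(cc1)Cl` The atoms that move are C6-C8-N3-C7-C1-C4, and the loop closes from C4 back to C6. The step is a piperidine ring passing out of its chair. C5 on C6 is equatorial in the starting chair. A neural network potential named OrbMol v2 supplied both geometries and energies.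

The forecaster read the ring as five carbons and the amide nitrogen N3, which, held nearly flat by the carbonyl C2-O9, gave the ring a flattened corner and softer torsions than a saturated carbocycle has. From there the forecaster began with the cyclohexane picture of a chair going to a twist and shaved both the barrier and the twist form down a little. The eclipsing at the top of the climb was placed mainly along the carbon segment C6-C4-C1-C7, where torsional strain would gather. The ester on C6 stood a step away from N3, which spared it the hard contact with the amide that a group next to nitrogen would feel. In the twist-boat the ester was pictured sitting pseudo-equatorially at a little extra cost, partly paid back if it turned and its dipole found a better relation with the amide carbonyl. The imidazopyridine arm on C2 was judged too distant to be anything but a spectator, with perhaps some dispersion. The forecaster settled on a barrier a touch under that of cyclohexane and a twist-boat lying some way above the chair.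

Now for the calculation. A chair lies at the start and a twist-boat at the end. The total pucker of the ring moves from 0.57 Å through 0.59 Å at the saddle point to 0.77 Å. The total of the bond angles around N3 moves from about 360° through 359° in the transition state to about 360°, and at the transition state the tilt about N3-C2, counted from flat, comes to about 5°. Gas-phase electronic energy is meant, counted from the first minimum, except where stated. The path passes through a saddle point 10.4 kcal/mol above the start in electronic energy. A single initial conformer lies behind the barrier. The thermal correction gives 10.6 kcal/mol as the free energy of activation at 298 K (low modes treated after Grimme). The second minimum sits 3.7 kcal/mol above the first in electronic energy. The free energy of the step at 298 K comes to 3.6 kcal/mol. The twist-boat then faces a barrier of 6.7 kcal/mol in electronic energy for the way back. The potential approximates ωB97M-V/def2-TZVPD. Here is how the forecast stands: for the barrier in electronic energy the forecast came to 9.5 kcal/mol, 0.9 kcal/mol too low. The forecast of 4.5 kcal/mol for the end minus the start in electronic energy ended up 0.8 kcal/mol too high. Other ways out of this chair, and the other chair, were not computed.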